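The step is drawn as `COc1ccc([C-:4]([CH:7]=[CH2:6])[N+:9]#[C:3]C)cc1>>COc1ccc([C:4]2=[CH:7][CH2:6][C:3](C)=[N:9]2)cc1`. In the reactant, C4 carries the formal negative charge and bears three groups: a para-methoxyphenyl ring, a vinyl group with C7 as its inner carbon and C6 as its methylene end, and the nitrogen N9, which carries the formal positive charge. N9 is triply bonded to C3, and C3 bears a methyl group. As drawn, from left to right, this step is a 1,5-electrocyclisation of a C-vinyl nitrile ylide. The atoms C6, C7, C4, N9 and C3 form an open chain of five atoms in the reactant, with the methylene end at one terminus and the methyl-bearing carbon at the other. The product, an isomer of the reactant with no formal charges, holds a five-membered ring with one nitrogen. Its ring atoms, in order, are C3, C6, C7, C4 and N9. The one new bond on the product side is C3-C6, which closes the ring, and no bond is gone. C7-C6 drops to a single bond, and C4-C7 rises to a double bond. C3-N9, triple in the reactant, is drawn as a double bond in the product, where C3 is an imine carbon bearing the methyl group.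

Reaction energies are differences between the reactant and the product, each at its lowest located minimum; both levels are run on one set of geometries, from B3LYP-D3(BJ)/def2-SVP; all energies are electronic energies in the gas phase. From B3LYP-D3(BJ)/def2-SVP to ωB97M-V/def2-TZVP this step's reaction energy goes from -43.7 kcal/mol to -52.6 kcal/mol: a shift of -8.9 kcal/mol. In this class, with 99 steps counted, the median shift is -8.9 kcal/mol and eight of ten fall between -9.8 kcal/mol and -7.5 kcal/mol; this step, one of those counted, lies inside that span. For a further step of this class, take 8.9 kcal/mol off the value at B3LYP-D3(BJ)/def2-SVP, and the result estimates its reaction energy at ωB97M-V/def2-TZVP, with a margin of 1.4 kcal/mol, as far as that span reaches from the median; that margin is on the change of level alone. Worked on this step, -43.7 kcal/mol less 8.9 kcal/mol makes -52.6 kcal/mol: the value at ωB97M-V/def2-TZVP, to the tenth.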